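Bonds to make and break, labels as drawn: `C=[C:2]=[C:5](C)/[C:1](C)=[N:7]/N>>C=[C:2]1[N:7](N)[C:1](C)=[C:5]1C`. Its class: steps of two public data sets, computed anew, in which bonds between the same elements form, break and change their order in the same pattern. Note to self: N7-C2 is the one new bond, and the drawing has no bond that goes away completely. Three further bonds change order: C5-C2 drops to a single bond, C1-C5 rises to a double bond, C1-N7 drops to a single bond. Reactant and product are isomers, both neutral as drawn, with no atom entering or leaving.

Now the reactant, read along its open chain. A methylene end is doubly bonded to C2, and C2 is doubly bonded to C5. C2 is the central carbon of an allene unit. C5 carries a methyl group and is singly bonded to C1. C1 carries a second methyl group and is doubly bonded to N7, and N7 carries an amino group. The stretch from C1 through N7 to the amino nitrogen is a hydrazone. Along the chain N7, C1, C5, C2 the two atoms that have to join are three bonds apart, so the new bond closes a ring. At the saddle point the reacting atoms form a ring of four atoms.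

The product has a four-membered ring, made up of N7, C2, C5 and C1. C2 now bears the methylene group as an exocyclic double bond, N7 bears the amino group on a ring nitrogen with three single bonds, and C1 and C5 each bear their methyl group on the new ring double bond.

Gas phase, electronic energies, barriers from the minimum at the reactant end of the path; the geometries come from B3LYP-D3(BJ)/def2-SVP. -1.2 kcal/mol: by so much this step's barrier moves from M06-2X/def2-TZVP, 32.5 kcal/mol, to ωB97M-V/def2-TZVP, 31.3 kcal/mol. That move has a median of -1.6 kcal/mol in its class (261 steps computed alike) and runs from -2.2 kcal/mol to -1.2 kcal/mol in eight of ten: this step lies at the upper edge of that span. What to allow for on a next step of this class computed alike: 0.6 kcal/mol around the barrier at M06-2X/def2-TZVP with the class's median added, as in eight of ten or more of these steps. For this step too the sum came within the allowance: 30.9 kcal/mol, 0.4 kcal/mol from its barrier at ωB97M-V/def2-TZVP; with nothing added the two barriers lie 1.2 kcal/mol apart; this step is one of the 261 steps counted.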